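`C1COC([C@@H:1]([CH:7]=[CH2:3])[S:6][C:4]#[N:5])O1`

Let us start with what is on the board. C1 carries three groups that we care about. The sulfur S6 sits on it, and S6 in turn bears the cyano group, with C4 triply bonded to N5. C7 sits next door on C1, doubly bonded to the terminal methylene carbon C3. The remaining neighbour of C1 is the acetal carbon of the dioxolane ring, with its two oxygens.

Written out, the step we are looking at is `C1COC([C@@H:1]([CH:7]=[CH2:3])[S:6][C:4]#[N:5])O1>>C1COC(/[CH:1]=[CH:7]\[CH2:3][N:5]=[C:4]=[S:6])O1`.

As drawn, from left to right, this step is a [3,3]-sigmatropic rearrangement of an allylic cyanate or thiocyanate to an isocyanate or isothiocyanate.

As drawn, N5-C3 forms and S6-C1 breaks. C7-C3 drops to a single bond, C4-N5 drops to a double bond, C1-C7 rises to a double bond, and C4-S6 rises to a double bond. At the transition state the reacting atoms S6, C4, N5, C3, C7 and C1 form a ring of six atoms.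

From the structures the forecaster mistakenly expected the oxygens of the acetal group to ease a positive charge building at C1, but they lie beyond a saturated carbon and withdraw electron density inductively. The forecaster reasoned that sulfur should be a soft leaving group and that the thiocyanate nitrogen should be a mediocre nucleophile. The forecaster concluded that S6-C1 should change before N5-C3. The forecaster pictured both ends held in contact through the ring, so the path should run in one stage. The forecaster judged that a step exothermic but not strongly so should place the transition state midway, and it reasoned, from its mistaken view of the oxygens, that the acetal group should hold the barrier down.

Now we leave those expectations and walk the path from the reactant end. The level is B3LYP-D3(BJ)/def2-SVP in the gas phase, the energies are given in electronic energy and a barrier is counted from the minimum at the reactant end of the path, unless something else is named. The charges are IAO charges and the bond orders are of Wiberg's kind, in the IAO basis.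

We put our fingers on N5-C3 and S6-C1: at 27% of the stretch of the path in which the bonds change, the electronic energy at B3LYP-D3(BJ)/def2-SVP in the gas phase is 14.4 kcal/mol above the minimum at the reactant end of the path, with N5-C3 at 2.47 Å (bond order 0.10), S6-C1 at 2.31 Å (0.59).

Where does the transition state lie? The blind forecast that the transition state would be central holds: at the transition state the two forming and breaking bonds stand, on average, at 50% of their change in bond order; under 40% counts as early and over 60% as late, so it is central; the per cent of the stretch measures something else, the place on the way.

And how high is that saddle point? The calculation gives a 27.6 kcal/mol barrier at ωB97M-V/def2-TZVP//B3LYP-D3(BJ)/def2-SVP in the gas phase, in electronic energy, above the minimum at the reactant end of the path. The path itself has a 19.0 kcal/mol barrier at B3LYP-D3(BJ)/def2-SVP in the gas phase, in electronic energy, above the minimum at the reactant end of the path. The blind forecast of 27.0 kcal/mol for the barrier in electronic energy above the minimum at the reactant end of the path at B3LYP-D3(BJ)/def2-SVP in the gas phase turned out 8.0 kcal/mol too high.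

Do S6-C1 and N5-C3 change in one movement, or one after the other? The blind forecast that S6-C1 would change before N5-C3 along the path holds: along the path S6-C1 changes before N5-C3. In numbers, S6-C1 reaches half of its change at 38% of the stretch of the path in which the bonds change, and N5-C3 reaches half of its change at 62% of that stretch.

The blind forecast that the path would run in one stage holds: the path runs in one stage.

We read N5-C3 and S6-C1 again on the other side of the saddle point: at 77% of the stretch of the path in which the bonds change, the electronic energy at B3LYP-D3(BJ)/def2-SVP in the gas phase is 10.5 kcal/mol above the minimum at the reactant end of the path, with N5-C3 at 1.67 Å (bond order 0.75), S6-C1 at 2.80 Å (0.08).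

The path goes on beyond the point at 77% of that stretch: the energy there is still 21.8 kcal/mol above the minimum at the product end of the path.

Overall the calculation finds a -11.3 kcal/mol reaction energy at B3LYP-D3(BJ)/def2-SVP in the gas phase, in electronic energy, between the minima at the two ends of the path. For steps of this kind the more reliable ωB97M-V/def2-TZVP puts the reaction energy about 6 kcal/mol higher than B3LYP-D3(BJ)/def2-SVP does, which would make it about -5 kcal/mol for this step.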